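Student: Looking at `O=c1o[c:5](-c2ccccc2)[cH:2][cH:8][cH:4]1.OC[C:7]#[CH:1]>>O=C1O[C@@:5]2(c3ccccc3)[CH:2]=[CH:8][C@@H:4]1[C:7](CO)=[CH:1]2`, which bonds have to be made and broken, and how far along its path does the saddle point of this step lie?

Tutor: Begin with the bonds. Two bonds have to be made: C4-C7 forms and C5-C1 forms, and each of them joins an atom of one molecule to an atom of the other. No bond is severed outright here; the remaining changes are changes of order. C7-C1 drops from a triple to a double bond. C2-C5 and C4-C8 drop to single bonds, and C8-C2 rises to a double bond.

Now look at the two molecules that carry these atoms. One is `O=c1o[c:5](-c2ccccc2)[cH:2][cH:8][cH:4]1`, a ring of six atoms: the carbonyl carbon, the ring oxygen, C5, C2, C8 and C4. The other is `OC[C:7]#[CH:1]`, in which C7 and C1 are the two alkyne carbons. The step drawn here, read from left to right, is a Diels-Alder reaction of a 2-pyrone with an alkyne.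

Next, see what stands at the reacting atoms. C5 bears the phenyl group and is bonded to the ring oxygen. C4 bears a hydrogen and is bonded to the carbonyl carbon. C2 and C8, the two carbons between them, each bear a hydrogen. On the alkyne, C7 bears the hydroxymethyl group, and C1 is the terminal carbon with its hydrogen. The pairing as drawn puts C5, with its phenyl group, onto C1, and C4, next to the carbonyl carbon, onto C7, with its hydroxymethyl group.

The result is `O=C1O[C@@:5]2(c3ccccc3)[CH:2]=[CH:8][C@@H:4]1[C:7](CO)=[CH:1]2`. Read its rings off the drawing: C4, C7, C1, C5, C2 and C8 make a new ring of six carbons, and it holds two double bonds, C8-C2 and C7-C1. The ring oxygen and the carbonyl carbon stay in place as a bridge of two atoms from C5 to C4. C5 now has four single bonds, to the ring oxygen, the phenyl group, C2 and C1. C4 also has four, to the carbonyl carbon, C8, C7 and its hydrogen. The hydroxyl group stays on the carbon attached to C7, and the carbonyl group stays intact.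

A bond's progress is the share made of its change in Wiberg bond order from end to end of the path; the energies, electronic, in the gas phase, at B3LYP-D3(BJ)/def2-SVP, count from the complex of the two partners. This step's barrier is 24.6 kcal/mol and its reaction energy -27.7 kcal/mol. The saddle point has C4-C7 at 2.21 Å (bond order 0.33) and C5-C1 at 2.19 Å (bond order 0.35). At the saddle point the two forming bonds have come 35% of their way on the mean; its class, 157 steps computed alike, has a median of 33%, with eight of ten from 31% to 35%: this step lies at the upper edge of that span, within a point of its end. Halved at the median of their reaction energies, -31.9 kcal/mol, these steps show a median of 32% at the saddle points of the more downhill half and of 34% in the other half: in this class the bonds have come less far at the saddle points of the more downhill steps; this step is of the less downhill half. Its class beside two others computed alike, in the order of their median reaction energies; each gives that median and the median of how far the bonds have come at the saddle points: 78 steps of the kind a Diels-Alder reaction with an alkyne as the dienophile: -54.9 kcal/mol, 29%; this step's own class, 157 steps: -31.9 kcal/mol, 33%; 494 steps of the kind a retro-hetero-Diels-Alder loss of carbon dioxide from a 3,6-dihydro-2-pyranone to a diene: -0.4 kcal/mol, 53%. On a next step of this step's class allow for 2 points to either side of the class's median: eight of ten or more of its steps lie within that; less far the more downhill that next step is.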